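The bonds that have to be made and broken in `CO[C:4]1=[C:3](C2CC2)[C@@H:8]2CC[C@H:6]1[C:9]2=[O:7]>>CO[C:4]1=[CH:6]CC[CH:8]=[C:3]1C1CC1.[C-:9]#[O+:7]` are two single bonds, both at C9, and both are broken: C8-C9 and C6-C9. As drawn, from left to right, this step is a cheletropic loss of carbon monoxide from a cyclic ketone to a diene. The reactant `CO[C:4]1=[C:3](C2CC2)[C@@H:8]2CC[C@H:6]1[C:9]2=[O:7]` is a bicyclic ketone. Its six-membered carbocycle runs through C3, C4, C6, two methylene groups and C8, and C9, the carbonyl carbon, spans C6 and C8 as a one-carbon bridge. C6 and C8 each carry one hydrogen. C3 and C4 are joined by the ring's double bond; C3 bears a cyclopropyl group and C4 a methoxy group. C9 and O7 make up the small product, `[C-:9]#[O+:7]`: the link between them, double in the ketone, is drawn triple there, with a formal negative charge on C9 and a formal positive charge on O7. The other product, `CO[C:4]1=[CH:6]CC[CH:8]=[C:3]1C1CC1`, is a cyclohexadiene: C4-C6 rises to a double bond, C8-C3 rises to a double bond, and C3-C4 drops to a single bond. Every structure stays as optimised in the gas phase; a solvent model changes the energy alone; the zero of every barrier is the reactant at its lowest located minimum; barriers are told in electronic energy, at B3LYP-D3(BJ)/def2-SVP. This step has a barrier of 34.2 kcal/mol in the gas phase and one of 36.2 kcal/mol in a conductor-like polarizable continuum model of acetonitrile, a shift of +2.0 kcal/mol with the change of medium. Looking at all 453 counted steps of this class, the median of the shifts is +1.9 kcal/mol, and +1.0 kcal/mol to +2.4 kcal/mol is the span of eight in ten; this step belongs to those counted and lies within that span. For a further step that belongs to this class, its barrier in the gas phase plus 1.9 kcal/mol stands for the one in the conductor-like model of acetonitrile; the margin on that is 0.9 kcal/mol, the farthest that the span runs from its median; such a margin leaves the continuum model's own error aside. Carried out on this step, the rule gives 34.2 kcal/mol plus 1.9 kcal/mol, that is 36.1 kcal/mol, beside 36.2 kcal/mol computed in the conductor-like model of acetonitrile, a distance of 0.1 kcal/mol, inside the margin; without the 1.9 kcal/mol of the rule the gap is 2.0 kcal/mol.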